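How far along its path does the saddle point of this step lie, and where does that stand among steps of its kind?

Begin at the reactant end of the path, before any bond has started to change. The step as drawn is `c1cc(C2CCC2)c[c:7]([N+:2]#[C-:8])c1>>c1cc(C2CCC2)c[c:7]([C:8]#[N:2])c1`. The step drawn here, read from left to right, is a rearrangement of an isocyanide to a nitrile.

Take the left side atom by atom. The molecule has a six-membered benzene ring, and one ring carbon, C7, carries the isocyanide group. That group is a chain of two atoms: N2 is bonded to C7, and C8 stands at the open end, joined to N2 by a triple bond. The drawing puts a formal positive charge on N2 and a formal negative charge on C8. C8 has one neighbour, N2 has two, and neither bears a hydrogen.

What else stands near the reacting atoms? On either side of C7 the ring continues with a carbon bearing a hydrogen. One of those two neighbours is bonded to the ring carbon that holds the cyclobutyl group, a saturated four-membered ring, and that places the group meta to C7. The cyclobutyl group holds none of the labelled atoms, and it is drawn alike on both sides of the arrow.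

Now the right side. The benzene ring and the cyclobutyl group stand at the same places as on the left. C7 now carries C8, C8 is joined to N2 by a triple bond, and N2 stands at the open end with one neighbour. The product carries no formal charges, and like the reactant it is neutral overall. Both sides hold the same atoms in the same numbers.

Reading the two drawings against each other gives the changes. The bond C7-N2 breaks. The bond C7-C8 forms. A carbon-nitrogen triple bond stands in both drawings, and the ring stays on C7, whose attachment passes from N2 to C8, the other atom of the same group. One bond forms and one breaks, in the same step, and C7 is the atom common to both. The calculation followed the path from the saddle point down to both ends, and these two bonds at C7 are the ones to watch along it.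

At B3LYP-D3(BJ)/def2-SVP in the gas phase: electronic energies, counted from the minimum at the reactant end of the path; a bond's progress is the share made of its change in Wiberg bond order between the path's two ends. This step's barrier is 42.1 kcal/mol and its reaction energy -19.2 kcal/mol. The saddle point in numbers: C7-C8 1.64 Å (bond order 0.69) and C7-N2 1.79 Å (bond order 0.44). There the two forming and breaking bonds have come 61% of their way on the mean; in its class, 195 steps computed alike, the median is 61% and eight of ten lie between 53% and 62%: this step lies at that median. Over 87 classes computed alike the classes' saddle points lie at a median of 27% in the most downhill third of the classes, by their median reaction energies (-107.9 kcal/mol to -31.5 kcal/mol), of 39% in the middle third and of 51% in the third at the uphill end (-9.5 kcal/mol to +39.7 kcal/mol); this step's class, at -19.3 kcal/mol, stands in the middle third; for related steps textbooks know this direction, the more downhill the earlier the saddle point, as the Hammond postulate. In this step's class the bonds have come within 8 points of the class's median in eight of ten or more of the steps: so much to allow for on a next step of the class.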